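Here is today's reaction on the board: `C/[N:6]=[N+:8](/C)[O-:3].CO[CH:7]=[CH2:9]>>CO[C@@H:7]1[O:3][N:8](C)[N:6](C)[CH2:9]1`. What sits on the reacting atoms? Start with the nitrogen partner, `C/[N:6]=[N+:8](/C)[O-:3]`. N6 carries a methyl group and is joined by a double bond to N8. N8 carries another methyl group and O3. As drawn, N8 bears a formal plus charge and O3 a formal minus charge. So you have a chain of three atoms, O3, N8 and N6, with a methyl group on each nitrogen.

Now look at the other partner, the alkene `CO[CH:7]=[CH2:9]`. C7 carries a methoxy group and a hydrogen, and a double bond joins it to C9, the methylene end. Which end of the chain meets which end of the alkene? The product tells you: `CO[C@@H:7]1[O:3][N:8](C)[N:6](C)[CH2:9]1`. Walk around its ring and you pass C7, O3, N8, N6 and C9, then return to C7, so the ring as drawn has five atoms. O3 is now bound to C7, the carbon with the methoxy group, and N6 is bound to C9, the methylene carbon.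

What has become of the formal charges? They are gone. N8 now has three single bonds, to O3, N6 and its methyl group. N6 also has three single bonds, to N8, C9 and its methyl group. C7 ends as a stereocentre, holding the methoxy group, a hydrogen, O3 and C9. N6-C9 and O3-C7 are the two new bonds, and both form in the same step. At the transition state the reacting atoms form a ring of five atoms, and the arrangement is endo.

How high is the barrier to this ring? Energies are electronic, at B3LYP-D3(BJ)/def2-SVP; the barrier is counted from the complex of the two partners; each number in a solvent rests on single points at the gas-phase geometries and is set against the gas phase; 0.5 kcal/mol or less counts as about the same. For this step the calculation finds a barrier of 28.9 kcal/mol in the gas phase. For acetonitrile, the conductor-like model raises the barrier by 0.7 kcal/mol; SMD raises it by 0.4 kcal/mol: the second counts as about the same as in the gas phase. For toluene, the conductor-like model raises the barrier by 0.4 kcal/mol; SMD raises it by 0.1 kcal/mol: both count as about the same as in the gas phase. In the conductor-like model the barrier comes out about the same in acetonitrile and in toluene: 0.3 kcal/mol apart. By charge is meant the IAO charge. The labelled atoms are O3, N8 and N6 of the nitrogen partner and C7 and C9 of the alkene, and at them N6-C9 and O3-C7 form and N6-N8 and C9-C7 each drop to a single bond. The labelled atoms bear 0.28 e less charge, whatever its sign, at the transition state than at the reactant end of the path. Take 100 steps computed alike whose labelled atoms bear over 0.10 e less charge, signs aside, at the transition state: acetonitrile in the conductor-like model lowers the barrier in 31 of them, leaves it about the same in 35 and raises it in 34; this step is among the 34 with the higher barrier; in SMD acetonitrile leaves this step's barrier about the same.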